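In `C/[C:6](=[CH:5]/[C:1](c1cccc(C(F)(F)F)c1)=[O:2])[O:8][SiH3:7]>>C[C:6](/[CH:5]=[C:1](/c1cccc(C(F)(F)F)c1)[O:2][SiH3:7])=[O:8]`, C6 carries a methyl group and O8, while C1 carries O2 and a phenyl ring with a trifluoromethyl group in the meta position. C5, with its single hydrogen, joins the two. On the left Si7 sits on O8 and on the right it sits on O2, so O2-Si7 forms and O8-Si7 breaks in the same step. C1-C5 rises to a double bond, C6-O8 rises to a double bond, O2-C1 drops to a single bond and C5-C6 drops to a single bond. The step drawn here, read from left to right, is a 1,5-shift of a silyl group between the two oxygens of a silyl enol ether of a 1,3-dicarbonyl compound.

The forecaster pictured a cyclic transition state with silicon bonded to both oxygens at once. It reasoned that silicon would tolerate this well because it readily expands its coordination. The forecaster thought the reactant already preorganised with O2 close to silicon. It expected little distortion beyond stretching O8-Si7 and bringing O2 in. The forecaster judged the two ends closely balanced. It reasoned that the aryl ring would conjugate with the ketone at C1 on the left and with the enol ether double bond at C1 on the right. It argued that the trifluoromethyl group would weaken the conjugation into the ketone on the left. The forecaster expected the product to end very slightly lower in energy than the reactant.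

Now the height of the step. Unless something else is named, an energy here is an electronic energy at ωB97M-V/def2-TZVP on geometries from B3LYP-D3(BJ)/def2-SVP in the gas phase, and a barrier is counted from the minimum at the reactant end of the path. The calculation finds a barrier in electronic energy above the minimum at the reactant end of the path at ωB97M-V/def2-TZVP//B3LYP-D3(BJ)/def2-SVP in the gas phase that comes to 4.7 kcal/mol. The blind forecast of 18.0 kcal/mol for the barrier in electronic energy above the minimum at the reactant end of the path at ωB97M-V/def2-TZVP//B3LYP-D3(BJ)/def2-SVP in the gas phase was 13.3 kcal/mol too high.

That number is one of several for the same saddle point. The zero-point correction brings a barrier in electronic energy with zero-point energy above the minimum at the reactant end of the path at ωB97M-V/def2-TZVP//B3LYP-D3(BJ)/def2-SVP in the gas phase that comes to 4.5 kcal/mol. The enthalpy of activation is the heat content of the saddle point minus that of the reactant minimum, with zero-point and thermal energy included. On that scale the step shows a barrier in enthalpy above the minimum at the reactant end of the path at ωB97M-V/def2-TZVP//B3LYP-D3(BJ)/def2-SVP in the gas phase that comes to 4.0 kcal/mol. Entropy then enters, and the step has a barrier in free energy (harmonic, 1 atm) above the minimum at the reactant end of the path at ωB97M-V/def2-TZVP//B3LYP-D3(BJ)/def2-SVP in the gas phase that comes to 5.5 kcal/mol. The change of standard state gives a barrier in free energy (harmonic, 1 M) above the minimum at the reactant end of the path at ωB97M-V/def2-TZVP//B3LYP-D3(BJ)/def2-SVP in the gas phase that comes to 5.5 kcal/mol. The treatment of the low modes brings a barrier in free energy (low modes after Grimme, 1 atm) above the minimum at the reactant end of the path at ωB97M-V/def2-TZVP//B3LYP-D3(BJ)/def2-SVP in the gas phase that comes to 5.1 kcal/mol. With both changes in place, the step has a barrier in free energy (low modes after Grimme, 1 M) above the minimum at the reactant end of the path at ωB97M-V/def2-TZVP//B3LYP-D3(BJ)/def2-SVP in the gas phase that comes to 5.1 kcal/mol.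

The geometries can also stay fixed while the method varies. The barrier in electronic energy above the minimum at the reactant end of the path in the gas phase, always with the saddle point and the minima on both sides as optimised at B3LYP-D3(BJ)/def2-SVP, comes to 4.7 kcal/mol at B3LYP-D3(BJ)/def2-SVP, 4.9 kcal/mol at B3LYP-D3(BJ)/def2-TZVP, 4.4 kcal/mol at M06-2X/6-31G(d), 3.6 kcal/mol at PBE0-D3(BJ)/def2-SVP and 4.7 kcal/mol at ωB97M-V/def2-TZVP. Taken one at a time against the geometry's own level, the comparisons run as follows. Going from B3LYP-D3(BJ)/def2-SVP to B3LYP-D3(BJ)/def2-TZVP//B3LYP-D3(BJ)/def2-SVP, in electronic energy in the gas phase, moves the barrier, counted from the minimum at the reactant end of the path, by 0.2 kcal/mol, which counts as about the same. Next, going from B3LYP-D3(BJ)/def2-SVP to M06-2X/6-31G(d)//B3LYP-D3(BJ)/def2-SVP, in electronic energy in the gas phase, moves the barrier, counted from the minimum at the reactant end of the path, by 0.3 kcal/mol, which counts as about the same. The third comparison is this: going from B3LYP-D3(BJ)/def2-SVP to PBE0-D3(BJ)/def2-SVP//B3LYP-D3(BJ)/def2-SVP, in electronic energy in the gas phase, lowers the barrier, counted from the minimum at the reactant end of the path, by 1.1 kcal/mol.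

Continuum solvent comes last, with two models for each of two solvents. Going from the gas phase to a conductor-like polarizable continuum model of acetonitrile at B3LYP-D3(BJ)/def2-SVP, in electronic energy, lowers the barrier, counted from the minimum at the reactant end of the path, by 1.4 kcal/mol. In the second model, going from the gas phase to the SMD (solvation model based on density) continuum model of acetonitrile at B3LYP-D3(BJ)/def2-SVP, in electronic energy, lowers the barrier, counted from the minimum at the reactant end of the path, by 1.6 kcal/mol. The second solvent comes next. Going from the gas phase to a conductor-like polarizable continuum model of toluene at B3LYP-D3(BJ)/def2-SVP, in electronic energy, moves the barrier, counted from the minimum at the reactant end of the path, by 0.7 kcal/mol, which counts as about the same. Its second model agrees in form: going from the gas phase to the SMD (solvation model based on density) continuum model of toluene at B3LYP-D3(BJ)/def2-SVP, in electronic energy, moves the barrier, counted from the minimum at the reactant end of the path, by 0.7 kcal/mol, which counts as about the same.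

The path closes with a 0.4 kcal/mol reaction energy in electronic energy between the minima at the two ends of the path at ωB97M-V/def2-TZVP//B3LYP-D3(BJ)/def2-SVP in the gas phase. The same minima show a 0.5 kcal/mol reaction energy in electronic energy between the minima at the two ends of the path at B3LYP-D3(BJ)/def2-SVP in the gas phase. The blind forecast of -1.0 kcal/mol for the reaction energy in electronic energy between the minima at the two ends of the path at ωB97M-V/def2-TZVP//B3LYP-D3(BJ)/def2-SVP in the gas phase was 1.4 kcal/mol too low, which counts as a hit.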